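`C[C:5](C)=[C:1](C)C.[H]/[N:6]=[C:2](\C)O`

To see which of C2-C5, N6-C1, C1-C5 and C2-N6 have to be made and which have to give up a bond, read the reaction as drawn: `C[C:5](C)=[C:1](C)C.[H]/[N:6]=[C:2](\C)O>>C[C:5]1(C)[C:1](C)(C)[NH:6][C:2]1(C)O`. This step is classed by the bonds that change in it: a carbon-carbon bond forms, a carbon-nitrogen bond forms, a carbon-carbon double bond becomes a single bond and a carbon-nitrogen double bond becomes a single bond; the other members are steps that start from two molecules, taken from a public data set and computed anew, that share this pattern. For the class it counts which bonds change and which of them share an atom, nothing else in the molecules; no member has more than 10 non-hydrogen atoms.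

One partner is tetramethylethylene, a plain alkene of six carbons: C1 and C5 are joined by the double bond, and each of them carries two methyl groups. Neither alkene carbon has a hydrogen on it. The two ends of this alkene carry identical groups as drawn, so the product is the same whichever end takes the nitrogen. The other partner is acetimidic acid, the imidic acid tautomer of acetamide: C2 is double-bonded to N6 and also carries a methyl group and a hydroxyl group, while N6 carries one hydrogen.

Each new bond runs from one molecule to the other. C2 bonds to C5, so C2-C5 forms. N6 bonds to C1, so N6-C1 forms. C1-C5 drops to a single bond, and C2-N6 drops to a single bond. What is new in the product is a four-membered ring with one nitrogen, an azetidine. N6 is now a secondary ring amine nitrogen. C1, C5 and C2 each have four non-hydrogen neighbours, and C2 now holds the hydroxyl group and the ring nitrogen on one carbon, a hemiaminal centre.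

The geometries come from B3LYP-D3(BJ)/def2-SVP; the barriers, electronic energies in the gas phase, count from the separated molecules. This step's barrier is 60.6 kcal/mol at B3LYP-D3(BJ)/def2-SVP and 64.6 kcal/mol at ωB97M-V/def2-TZVP: it moves by +4.0 kcal/mol. Eight of ten of the 85 steps of its class computed alike show a move between +1.2 kcal/mol and +4.6 kcal/mol, with a median of +2.7 kcal/mol: this step lies inside that span. What carries over to a next step computed alike is the barrier at B3LYP-D3(BJ)/def2-SVP plus the class's median, with an allowance of 1.9 kcal/mol, as an estimate of the barrier at ωB97M-V/def2-TZVP: of the steps counted, eight of ten or more bear that out. With nothing added this step's barriers at B3LYP-D3(BJ)/def2-SVP and at ωB97M-V/def2-TZVP lie 4.0 kcal/mol apart; the sum with the median, 63.3 kcal/mol, is 1.3 kcal/mol off, within the allowance. This step is itself among the 85 steps counted.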